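Looking at `CN(C)C(=O)[C:8]1([N+:7](=[O:4])[O-:6])CCCC[CH2:2]1>>CN(C)C(=O)[C:8]1=[CH:2]CCCC1.[N:7](=[O:4])[OH:6]`, which bonds have to change, and how far does the barrier of this step depend on the calculation?

H2-O6 has to form, and H2-C2 and C8-N7 have to break. As drawn, from left to right, this step is a five-centre loss of nitrous acid from a nitroalkane. Take the reactant, `CN(C)C(=O)[C:8]1([N+:7](=[O:4])[O-:6])CCCC[CH2:2]1`. It is a six-membered carbon ring, and C8, one of the ring atoms, carries two groups: the nitro group through N7 and the dimethylamide group through its carbonyl carbon. C8 has no hydrogen. C2 is a ring neighbour of C8, a methylene carbon, and H2 is one of its two hydrogens. In the nitro group N7 bears a formal positive charge, O4 is drawn with a double bond to N7, and O6 is drawn with a single bond to N7 and a formal negative charge. O6 is the atom that takes up H2. The products are two neutral molecules. In `CN(C)C(=O)[C:8]1=[CH:2]CCCC1` the C2-C8 bond rises to a double bond inside the ring, C2 now bears one hydrogen, and C8 bears the dimethylamide group alone. In `[O:4]=[N:7][OH:6]` N7 bears O4 and O6, and O6 bears the former H2.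

Barriers from the reactant at its lowest located minimum, in electronic energy, in the gas phase, on geometries optimised at B3LYP-D3(BJ)/def2-SVP. At M06-2X/def2-TZVP this step's barrier is 53.6 kcal/mol, at ωB97M-V/def2-TZVP 52.0 kcal/mol: a move by -1.6 kcal/mol. In its class 94 steps are computed alike, median move -1.5 kcal/mol; between -1.8 kcal/mol and -1.0 kcal/mol fall eight of ten moves: this step lies inside that span. With the median of the class added, the barrier at M06-2X/def2-TZVP met the one at ωB97M-V/def2-TZVP within 0.5 kcal/mol in eight of ten or more of the counted steps; the same sum and allowance serve for a next step computed alike. With no median added, this step's two barriers, 53.6 kcal/mol and 52.0 kcal/mol, are 1.6 kcal/mol apart; the class's median added gives a sum of 52.1 kcal/mol, 0.1 kcal/mol away: within the allowance. This step is itself among the 94 steps counted.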